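Take the reaction as drawn: `CC[N:8]=[N+:3]=[N-:1].CN(C)/[CH:2]=[CH:4]/C#N>>CC[N:8]1[N:3]=[N:1][C@H:4](C#N)[C@H:2]1N(C)C`. On the azide, an ethyl group sits on N8, N3 stands in the middle and N1 ends the chain. On the alkene, a dimethylamino group sits on C2 and a cyano group sits on C4.

The step drawn here, read from left to right, is a 1,3-dipolar cycloaddition of an azide to an alkene.

Which bonds change? Two bonds form, N8-C2 and N1-C4, and these close a ring of five atoms. C2-C4 drops to a single bond. N8-N3 drops to a single bond as well.

What should the climb look like from these structures? The forecaster reasoned that the dimethylamino group on C2 would push electron density toward C4. It reasoned that a nucleophilic C4 would pair with N1, and that N8 would pair with an electrophilic C2. Such matching should lower the barrier relative to an unactivated alkene. It thought that an alkyl azide would be a sluggish dipole, and that both partners must distort on the way. The forecaster judged that the push-pull activation would reduce that cost somewhat.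

What should the overall energy look like? The forecaster reasoned that trading pi bonds for sigma bonds should release energy. It expected the product to give some of that back, since the conjugation between the amino group, the alkene and the cyano group would be lost and the nitrogen-nitrogen bonding would be weak. On balance the reaction was expected to run downhill.

How high is the barrier, then? Unless something else is named, barriers are counted from the separated molecules and given in electronic energy, in the gas phase, at ωB97M-V/def2-TZVP//B3LYP-D3(BJ)/def2-SVP. The climb comes out as a 20.1 kcal/mol barrier at ωB97M-V/def2-TZVP//B3LYP-D3(BJ)/def2-SVP in the gas phase, in electronic energy, above the separated molecules. The blind forecast of 20.0 kcal/mol for the barrier in electronic energy above the separated molecules at ωB97M-V/def2-TZVP//B3LYP-D3(BJ)/def2-SVP in the gas phase lies 0.1 kcal/mol under the calculated value and counts as a hit.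

Where else can the count begin? The reactant end of the path is a minimum of its own, the complex of the two partners. From there the calculation gives a 26.6 kcal/mol barrier at ωB97M-V/def2-TZVP//B3LYP-D3(BJ)/def2-SVP in the gas phase, in electronic energy, above the complex of the two partners. How far apart do the two zeros lie on the level of the geometries? Counted from the complex of the two partners the barrier in electronic energy at B3LYP-D3(BJ)/def2-SVP in the gas phase is 8.5 kcal/mol higher than counted from the separated molecules. One caution: in a basis of this size each partner borrows the other's basis functions once the two are close, which lowers the complex and the transition state by a few kcal/mol against the separated molecules (basis-set superposition).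

What does the choice of method do to the same structures? With the saddle point and the minima on both sides kept as optimised at B3LYP-D3(BJ)/def2-SVP, the barrier in electronic energy above the separated molecules in the gas phase comes to 15.7 kcal/mol at B3LYP-D3(BJ)/def2-SVP, 21.9 kcal/mol at B3LYP/6-31G(d), 19.5 kcal/mol at B3LYP-D3(BJ)/def2-TZVP, 19.0 kcal/mol at ωB97X-D/def2-SVP and 20.1 kcal/mol at ωB97M-V/def2-TZVP.

And against the level of the geometries themselves? In electronic energy in the gas phase, the change from B3LYP-D3(BJ)/def2-SVP to B3LYP/6-31G(d)//B3LYP-D3(BJ)/def2-SVP raises the barrier, counted from the separated molecules, by 6.2 kcal/mol. In electronic energy in the gas phase, the change from B3LYP-D3(BJ)/def2-SVP to B3LYP-D3(BJ)/def2-TZVP//B3LYP-D3(BJ)/def2-SVP raises the barrier, counted from the separated molecules, by 3.8 kcal/mol. In electronic energy in the gas phase, the change from B3LYP-D3(BJ)/def2-SVP to ωB97X-D/def2-SVP//B3LYP-D3(BJ)/def2-SVP raises the barrier, counted from the separated molecules, by 3.3 kcal/mol.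

Where does the step lead? It ends in the ring `CCN1N=N[C@H](C#N)[C@H]1N(C)C`. The calculation finds a -19.4 kcal/mol reaction energy at ωB97M-V/def2-TZVP//B3LYP-D3(BJ)/def2-SVP in the gas phase, in electronic energy, between the separate, relaxed molecules of the two sides. The blind forecast of -20.0 kcal/mol for the reaction energy in electronic energy between the separate, relaxed molecules of the two sides at ωB97M-V/def2-TZVP//B3LYP-D3(BJ)/def2-SVP in the gas phase lies 0.6 kcal/mol under the calculated value and counts as a hit. The path itself has a -12.2 kcal/mol reaction energy at ωB97M-V/def2-TZVP//B3LYP-D3(BJ)/def2-SVP in the gas phase, in electronic energy, between the minima at the two ends of the path. It also has a -4.5 kcal/mol reaction energy at B3LYP-D3(BJ)/def2-SVP in the gas phase, in electronic energy, between the minima at the two ends of the path.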